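`CC(=O)[N-:1][N+:4](C)=[CH2:9].Fc1ccc([C:2]#[CH:8])cc1>>CC(=O)[N:1]1[N:4](C)[CH2:9][C:2](c2ccc(F)cc2)=[CH:8]1`

`CC(=O)[N-:1][N+:4](C)=[CH2:9].c1ccc([C:2]#[CH:8])nc1>>CC(=O)[N:1]1[N:4](C)[CH2:9][C:2](c2ccccn2)=[CH:8]1`

The pair shown is made of two reactions of a single class: from left to right as drawn, a 1,3-dipolar cycloaddition of an azomethine imine to an alkyne each time.

Both left-hand sides hold the same azomethine imine, `CC(=O)[N-:1][N+:4](C)=[CH2:9]`: N1 carries the acetyl group and a formal negative charge, while N4 carries a methyl group and a formal positive charge and is doubly bonded to the methylene carbon C9. The other molecule on each left-hand side is a terminal alkyne, with hydrogen on C8: `Fc1ccc([C:2]#[CH:8])cc1` in the 4-fluorophenyl member and `c1ccc([C:2]#[CH:8])nc1` in the 2-pyridyl member. Each right-hand side is one neutral molecule, `CC(=O)[N:1]1[N:4](C)[CH2:9][C:2](c2ccc(F)cc2)=[CH:8]1` in the 4-fluorophenyl member and `CC(=O)[N:1]1[N:4](C)[CH2:9][C:2](c2ccccn2)=[CH:8]1` in the 2-pyridyl member, containing a five-membered ring of N1, N4, C9, C2 and C8. In both reactions, two bonds form: C9-C2 and N1-C8. C9-N4 drops to a single bond, C2-C8 drops to a double bond, and the two formal charges are gone. The one group changed from member to member stands on C2: a 4-fluorophenyl group in one reaction, a 2-pyridyl group in the other. It sits directly on an atom whose bonds change, on the alkyne carbon C2 on the left-hand side and on the ring carbon C2, between C9 and C8, on the right-hand side. Its fluorine is para to the bond to C2; the ring nitrogen of the 2-pyridyl group is adjacent to the ring carbon bonded to C2.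

Reaction energies are ranked with their signs, the more negative being the lower, and not ranked at 1.0 kcal/mol or less apart; the level B3LYP-D3(BJ)/def2-SVP and electronic energy are common to the four reaction energies; for both members the reaction energy is taken between the separate, relaxed molecules of the two sides, right-hand side less left-hand side; the four numbers rest on the structures optimised in the gas phase.

For the reaction energy in the gas phase the calculation returns -65.8 kcal/mol for the 4-fluorophenyl member and -70.9 kcal/mol for the 2-pyridyl member; the two differ by 5.1 kcal/mol, with the 2-pyridyl member the lower.

The reaction energies in a conductor-like polarizable continuum model of toluene are -63.8 kcal/mol (the 4-fluorophenyl member) and -68.0 kcal/mol (the 2-pyridyl member): a difference of 4.2 kcal/mol, and the 2-pyridyl member lies lower.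

On paper, the 2-pyridyl member's reaction forwards and the 4-fluorophenyl member's backwards add up to an exchange, whose energy is the 2-pyridyl member's reaction energy less the 4-fluorophenyl member's.

The shifts from the gas phase to the conductor-like model of toluene are +2.0 kcal/mol (the 4-fluorophenyl member) and +2.9 kcal/mol (the 2-pyridyl member); the difference reads -5.1 kcal/mol in the gas phase and -4.2 kcal/mol in the conductor-like model of toluene and so changes by 0.9 kcal/mol.

For this class the count runs over 79 pairs, which draw on 92 reactions: a pair's difference changes by a median of 0.4 kcal/mol, against 2.9 kcal/mol for a reaction energy alone, both as sizes; in eight pairs out of ten the change is 1.0 kcal/mol or less; ranking is possible in the gas phase for 55 pairs: in the conductor-like model of toluene the ranking comes out the same in 54, opposite in none, too close to call in 1; this pair was itself counted.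

For a pair of the class that was not counted, carry the difference in the gas phase over unchanged; eight times out of ten the difference in the conductor-like model of toluene lies within 1.0 kcal/mol of that; of the 55 ranked pairs the ranking survives in 54; one reaction energy alone shifts by 2.9 kcal/mol in the median, at least double the 0.4 kcal/mol of a difference; the 1.0 kcal/mol reflects how the differences scatter, not how accurate the continuum model is.

Held against that rule, this pair's difference changes by 0.9 kcal/mol, within the rule's 1.0 kcal/mol; in the gas phase as in the conductor-like model of toluene, the lower reaction energy belongs to the 2-pyridyl member.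

How often such an estimate holds was counted on some computed cases of the class; for further cases it may hold less often.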